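The reactant `C/[CH:6]=[CH:8]\C/[CH:5]=[CH:1]\[NH2:3]` carries two carbon-carbon double bonds joined through one methylene group. The first, C1-C5, bears the amino nitrogen N3 on C1. The second, C8-C6, bears a methyl group on C6. H3 is one of the hydrogens on N3. In the product `[H]/[N:3]=[CH:1]/[CH:5]1C[CH:8]1[CH2:6]C` the former H3 stands on C6, and C5 and C8 are joined to each other and both to the methylene carbon. Read from the drawings, C6-H3 forms, C5-C8 forms and N3-H3 breaks. N3-C1 rises to a double bond, C1-C5 drops to a single bond, and C8-C6 drops to a single bond. The reacting atoms H3, N3, C1, C5, C8 and C6 close a ring of six atoms at the transition state.

A forecaster who saw only the structures expected a demanding reaction. The forecaster reasoned that the bond from nitrogen to hydrogen would be costly to break and that the cyclic array would be rigid. It reasoned further that closing the small carbon ring of the product should raise the transition state. The forecaster thought the amino group would help C5 to attack, but it thought the methyl-bearing alkene would be an indifferent partner. On the sequence, the forecaster held that C5 would be the pushing end, so that C5-C8 should change before N3-H3. The forecaster judged that the energies of the two ends would lie close, so it expected a transition state in the middle of the path. It expected no intermediate, so the bonds should change in one stage.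

Two conventions are needed for the walk along the path. For the energies, what follows is electronic energy at B3LYP-D3(BJ)/def2-SVP in the gas phase wherever nothing else is named, with each barrier counted from the minimum at the reactant end of the path. For the bonds, bond orders are Wiberg bond orders in the IAO basis.

Near the reactant end the thing to look at is where H3 stands between N3 and C6, and the distance from C5 to C8: at 3% of the stretch of the path in which the bonds change the electronic energy at B3LYP-D3(BJ)/def2-SVP in the gas phase is 12.3 kcal/mol above the minimum at the reactant end of the path, with C6-H3 at 1.93 Å (bond order 0.05), C5-C8 at 2.24 Å (0.08), N3-H3 at 1.02 Å (0.85).

Where on this stretch does the top of the path lie? According to the calculation, the transition state lies at 47% of the stretch of the path in which the bonds change. On that question of position, the blind forecast that the transition state would be central holds: judged by how far the bond changes have come, the transition state is central. The two bonds to H3 can be compared there: N3-H3 and C6-H3 are about equally far along at the transition state.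

The height of that point is the next question. The calculation gives a barrier of 34.4 kcal/mol in electronic energy above the minimum at the reactant end of the path at B3LYP-D3(BJ)/def2-SVP in the gas phase. A second functional on the same geometries gives a barrier of 38.7 kcal/mol in electronic energy above the minimum at the reactant end of the path at ωB97M-V/def2-TZVP//B3LYP-D3(BJ)/def2-SVP in the gas phase. As for the estimate made in advance, the blind forecast of 42.0 kcal/mol for the barrier in electronic energy above the minimum at the reactant end of the path at B3LYP-D3(BJ)/def2-SVP in the gas phase came out 7.6 kcal/mol too high.

The sequence of the bond changes can be followed through the three bonds that are made or broken. In the calculation N3-H3 is half changed at 45% of the stretch of the path in which the bonds change, and C6-H3 is half changed at 46% of that stretch. For the ring-closing bond, C5-C8 is half changed at 49% of that stretch. On the sequence, the blind forecast that C5-C8 would change before N3-H3 along the path stays open: the calculation does not settle it. On the shape of the path, the forecast that the path would run in one stage holds: along the path the bonds change in one stage.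

What remains is the product end, where the new ring bond and the position of H3 are again the things to inspect: at 95% of the stretch of the path in which the bonds change the electronic energy at B3LYP-D3(BJ)/def2-SVP in the gas phase is 14.9 kcal/mol above the minimum at the reactant end of the path, with C6-H3 at 1.10 Å (bond order 0.89), C5-C8 at 1.69 Å (0.82), N3-H3 at 1.98 Å (0.04).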